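Let us put the step on the board, `CC(=O)[C:6]1=[C:5](Cl)[C:4](=[O:2])[C:1](=[O:8])[O:3]1>>CC(=O)[C:6]([C:5](Cl)=[C:4]=[O:2])=[O:3].[C-:1]#[O+:8]`, and name the bonds it has to change. O3-C1 and C1-C4 have to break, and both of them end at the same atom, C1. That atom keeps O8 alone, and C1-O8 ends as the triple bond of carbon monoxide. O3-C6 rises to a double bond. C4-C5 rises to a double bond. C5-C6 drops to a single bond. No pair of atoms that stands apart in the reactant becomes bonded.

Look at the reactant once more. It is a five-membered ring of C1, C4, C5, C6 and O3. C1 carries the carbonyl oxygen O8, C4 carries the carbonyl oxygen O2, C5 carries the chlorine and C6 carries the acetyl group. Two cuts in one ring leave two fragments, so the ring opens and a small molecule departs. The open chain keeps C4, C5 and C6, with O2, O3, the chlorine and the acetyl group. The step drawn here, read from left to right, is a loss of carbon monoxide from a furan-2,3-dione to an alpha-oxoketene.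

The saddle point and the minima on both sides were optimised at B3LYP-D3(BJ)/def2-SVP, and every other level here is a single point on those structures. How high does the saddle point stand above the reactant? How far does that number differ from level to level? And what energy separates the two sides of the step? We fix our terms now: unless something else is named, an energy here is an electronic energy at B3LYP-D3(BJ)/def2-SVP in the gas phase, and a barrier is counted from the reactant at its lowest located minimum.

Take the shifts before the barriers. We start with the level that differs from the geometry's own in its basis set alone. The calculation finds that going from B3LYP-D3(BJ)/def2-SVP to B3LYP-D3(BJ)/6-31G(d)//B3LYP-D3(BJ)/def2-SVP, in electronic energy in the gas phase, moves the barrier, counted from the reactant at its lowest located minimum, by 0.7 kcal/mol, which counts as about the same. Next we turn to the level that differs from the geometry's own in its functional alone. For that level, as computed, going from B3LYP-D3(BJ)/def2-SVP to PBE0-D3(BJ)/def2-SVP//B3LYP-D3(BJ)/def2-SVP, in electronic energy in the gas phase, raises the barrier, counted from the reactant at its lowest located minimum, by 6.7 kcal/mol.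

Now we write the barriers for this saddle point on the board, in that same order of levels. In the calculation, keeping the structures of the saddle point and of the minima on both sides as B3LYP-D3(BJ)/def2-SVP gave them, the barrier in electronic energy above the reactant at its lowest located minimum in the gas phase is 31.5 kcal/mol at B3LYP-D3(BJ)/def2-SVP, 30.8 kcal/mol at B3LYP-D3(BJ)/6-31G(d), 38.2 kcal/mol at PBE0-D3(BJ)/def2-SVP and 30.5 kcal/mol at ωB97M-V/def2-TZVP.

Now the other side of the step, with `CC(=O)C(=O)C(Cl)=C=O` and `[C-]#[O+]` as two separate molecules. We begin with the geometry's own level, where the step comes out with a reaction energy in electronic energy between the separate, relaxed molecules of the two sides at B3LYP-D3(BJ)/def2-SVP in the gas phase that comes to 17.3 kcal/mol. Next on the board stands a reaction energy in electronic energy between the separate, relaxed molecules of the two sides at B3LYP-D3(BJ)/6-31G(d)//B3LYP-D3(BJ)/def2-SVP in the gas phase that comes to 16.9 kcal/mol. Beside it we write a reaction energy in electronic energy between the separate, relaxed molecules of the two sides at PBE0-D3(BJ)/def2-SVP//B3LYP-D3(BJ)/def2-SVP in the gas phase that comes to 25.2 kcal/mol. The list closes with a reaction energy in electronic energy between the separate, relaxed molecules of the two sides at ωB97M-V/def2-TZVP//B3LYP-D3(BJ)/def2-SVP in the gas phase that comes to 10.6 kcal/mol.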